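`FC(F)(F)OC[C:3]1([Cl:6])[N:1]=[N:4]1>>FC(F)(F)OC[C:3][Cl:6].[N:1]#[N:4]`

`CC(=O)OCC[C:3]1([Cl:6])[N:1]=[N:4]1>>CC(=O)OCC[C:3][Cl:6].[N:1]#[N:4]`

The two reactions shown share their class: either one, taken from left to right as drawn, is a loss of dinitrogen from a diazirine to a carbene.

One group separates the two structures: where the trifluoromethoxy member carries a trifluoromethoxy group, the acetoxymethyl member carries an acetoxymethyl group. On the left-hand side of each reaction stands one molecule, a three-membered ring of one carbon and two nitrogen atoms, whose ring carbon also bears a chlorine atom and a carbon chain. On the right-hand side stand two molecules, the carbene and dinitrogen. In both reactions the bonds C3-N1 and C3-N4 are gone, and the ring is open. N1 and N4 are joined by a double bond on the left-hand side and by a triple bond on the right-hand side; this third bond between N1 and N4 is what the right-hand side has that the left-hand side has not. The carbene carbon C3 carries two bonds, one to Cl6 and one to a methylene carbon. The changed group is attached to that methylene carbon on both sides of each reaction. It stands on no atom whose bonds change but on a neighbour of one, one carbon away from C3.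

Structures are not part of the comparison: reactants and products are those optimised at B3LYP-D3(BJ)/def2-SVP for both levels; which member has the lower, that is the more negative, reaction energy is said only for differences above 1.0 kcal/mol; the four reaction energies are electronic energies, computed for the gas phase; both reaction energies are defined alike: the difference between the separate, relaxed molecules of the two sides, with the left-hand side subtracted. Taken at B3LYP-D3(BJ)/def2-SVP, the reaction energy is 11.7 kcal/mol in the trifluoromethoxy member's case and 15.9 kcal/mol in the acetoxymethyl member's: the trifluoromethoxy member is lower in reaction energy by 4.2 kcal/mol. At B3LYP-D3(BJ)/def2-TZVP the reaction energy of the trifluoromethoxy member is 3.6 kcal/mol and that of the acetoxymethyl member 7.8 kcal/mol: the trifluoromethoxy member is lower in reaction energy by 4.2 kcal/mol. On paper, the acetoxymethyl member's reaction forwards and the trifluoromethoxy member's backwards add up to an exchange, whose energy is the acetoxymethyl member's reaction energy less the trifluoromethoxy member's. On going from B3LYP-D3(BJ)/def2-SVP to B3LYP-D3(BJ)/def2-TZVP the reaction energy of the trifluoromethoxy member shifts by -8.1 kcal/mol, the one of the acetoxymethyl member by -8.1 kcal/mol: the difference stays at +4.2 kcal/mol, the same to the tenth. From 78 reactions of this class 102 pairs were formed and counted: by size, reaction energies shift by 7.7 kcal/mol in the median and differences change by 0.4 kcal/mol; eight in ten differences change by no more than 0.8 kcal/mol; 64 pairs can be ranked at B3LYP-D3(BJ)/def2-SVP, and at B3LYP-D3(BJ)/def2-TZVP the ranking is unchanged in 55, reversed in none and lost, as too close, in 9; this pair is one of the pairs counted for the class. Looking ahead to the next pair of this class, carry the difference at B3LYP-D3(BJ)/def2-SVP over unchanged; eight times out of ten the difference at B3LYP-D3(BJ)/def2-TZVP lies within 0.8 kcal/mol of that; the ranking is kept in 55 of 64 ranked pairs; a difference changes by 0.4 kcal/mol in the median, a reaction energy on its own shifts by 7.7 kcal/mol: at least twice as much; the 0.8 kcal/mol reflects how the differences scatter, not how accurate either level is. In this pair the difference is the same to the tenth at both settings, within the rule's 0.8 kcal/mol; the trifluoromethoxy member stays the lower member, at B3LYP-D3(BJ)/def2-SVP and at B3LYP-D3(BJ)/def2-TZVP.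

How often such an estimate holds was counted on some computed cases of the class; for further cases it may hold less often.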